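In `O=c1o[cH:5][cH:8][cH:9][cH:3]1.c1csc([CH:6]=[CH2:7])n1>>O=C1O[C@H:5]2[CH:8]=[CH:9][C@@H:3]1[CH2:7][C@H:6]2c1nccs1`, two bonds have to be made, C3-C7 and C5-C6, and none breaks.

As drawn, from left to right, this step is a Diels-Alder reaction of a 2-pyrone with an alkene.

What are the two molecules on the left? `O=c1[cH:3][cH:9][cH:8][cH:5]o1` is an unsaturated lactone, a six-membered ring made of one oxygen, the carbonyl carbon and the four carbons C5, C8, C9 and C3. `[CH2:7]=[CH:6]c1nccs1` is a thiazole, a five-membered ring with sulfur and nitrogen, that carries a vinyl group. In that vinyl group, C6 is the carbon attached to the ring and C7 is the methylene end.

What is the molecule on the right? `O=C1O[C@H:5]2[CH:8]=[CH:9][C@@H:3]1[CH2:7][C@H:6]2c1nccs1` is a single bicyclic lactone with C3 and C5 as its bridgeheads. Three two-atom bridges span them: the carbonyl carbon with the ring oxygen, C8 with C9, and C6 with C7.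

What becomes of the double bonds? Drawn with its double bonds placed, the lactone ring on the left has them at C8-C5 and C3-C9. C8-C5 drops to a single bond, and C3-C9 drops to a single bond. C9-C8 rises to a double bond. C7-C6 drops to a single bond.

What sits at the reacting atoms? The carbonyl carbon stands on C3 and the ring oxygen on C5. C6 carries the thiazole through the ring carbon between sulfur and nitrogen. C7 carries two hydrogens. The product is drawn with three stereocentres, at C3, C5 and C6.

Throughout this class two molecules become one; a single level serves throughout, B3LYP-D3(BJ)/def2-SVP in the gas phase, for geometries and harmonic frequencies too; both reaction energies are differences between the separate, relaxed molecules of the two sides, product side less reactant side; 298.15 K, every species an ideal gas at 1 atm.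

In electronic energy the reaction energy is -23.4 kcal/mol, in free energy -5.0 kcal/mol: this step's correction comes to +18.4 kcal/mol.

+14.9 kcal/mol is the entropy term by itself: two freely moving molecules have become one, which trades translation and rotation for vibration; the rest of the correction, +3.5 kcal/mol, is zero-point energy and thermal enthalpy.

Over 22,021 computed steps of every class in which two molecules become one (up to 28 non-hydrogen atoms), +18.1 kcal/mol is the median correction, and from +16.1 kcal/mol to +19.7 kcal/mol lie four in five; for a step whose class is not counted, that gives: electronic reaction energy plus 18.1 kcal/mol, margin 2.0 kcal/mol. The margin is too narrow for some kinds of joining, though, whose correction is only about 15 kcal/mol.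

+18.8 kcal/mol is the median correction of 317 counted steps of this one class; four in five of them lie from +18.1 kcal/mol to +19.5 kcal/mol; this step lies inside that range.

To estimate the reaction energy in free energy of a further step of this class, add 18.8 kcal/mol to its electronic reaction energy and allow 0.7 kcal/mol, as far as that range reaches from the median; neither margin says how accurate a reaction energy is at this level: each measures the spread of the correction.

Worked on this step, the rule by the count of molecules gives -5.3 kcal/mol; computed: -5.0 kcal/mol; 0.3 kcal/mol apart, inside the count's margin of 2.0 kcal/mol.

By the class's median, -23.4 kcal/mol plus 18.8 kcal/mol, the estimate for this step is -4.6 kcal/mol: a gap of 0.4 kcal/mol to the computed -5.0 kcal/mol, inside the class's margin of 0.7 kcal/mol; the nearer estimate is the coarser one.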